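The ring of atoms in which the bonds change has four members at the saddle point of this step: `CO[C:9](NC[CH3:7])=[O:2]>>CO[C@:9]1([OH:2])NC[CH2:7]1`. In this step a carbon-carbon bond forms, a hydrogen-oxygen bond forms, a carbon-hydrogen bond breaks and a carbon-oxygen double bond becomes a single bond; the steps of its class, steps that start from one molecule, taken from two public data sets and computed anew, all share this pattern of bonds between the same elements. The sorting looks at the changing bonds and at which of them share an atom, at nothing beyond in the molecule; the members hold up to 10 non-hydrogen atoms.

The reactant, `[CH3:7]CN[C:9](=[O:2])OC`, is a carbamate. C9 is its carbonyl carbon, double-bonded to O2 and bearing a methoxy group and the nitrogen. That nitrogen carries a hydrogen and an ethyl group, whose terminal methyl carbon is C7, and H7 is one of the three hydrogens on C7. In the chain, two atoms lie between C7 and C9: the methylene carbon of the ethyl group and the nitrogen. The reacting atoms of the four-membered ring at the saddle point run C7, H7, O2, C9. The new bond C7-C9 joins the methyl carbon to the carbonyl carbon. In the same step C7-H7 breaks, O2-H7 forms, and C9-O2 drops to a single bond. The product, `CO[C@@:9]1([OH:2])[CH2:7]CN1`, is an azetidine, a saturated ring of four atoms. In it C7 is a methylene carbon, and C9 bears a hydroxyl group built on O2, the methoxy group, the ring nitrogen and C7.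

B3LYP-D3(BJ)/def2-SVP, gas phase, for energies, geometries and harmonic frequencies alike; in this class one molecule passes through the saddle point, and both barriers count from the minimum at the reactant end of the path. Zero-point energy is what a molecule's vibrations keep at absolute zero; a barrier takes in its change from starting point to saddle point. A correction of -2.6 kcal/mol leads from this step's barrier of 94.1 kcal/mol in electronic energy to 91.5 kcal/mol with zero-point energy. 96 of this class's steps give a median correction of -3.5 kcal/mol; their middle four fifths span -4.5 kcal/mol to -2.6 kcal/mol; the step told here lies at the upper end of that range. To estimate a further step of this class, take 3.5 kcal/mol off its electronic barrier and expect to be within 1.0 kcal/mol, as for at least four in five counted steps. Tried on this step: 94.1 kcal/mol with 3.5 kcal/mol taken off comes to 90.6 kcal/mol; the calculation gives 91.5 kcal/mol: 0.9 kcal/mol off, inside the margin.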